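Which atoms join when this azide meets this alkyne, and what does the step come to in numbers?

Let us take it from the drawing: `Clc1ccc([N:6]=[N+:2]=[N-:4])cc1.CC(=O)[C:9]#[CH:3]>>CC(=O)[c:9]1[n:4][n:2][n:6](-c2ccc(Cl)cc2)[cH:3]1`.

The step drawn here, read from left to right, is a 1,3-dipolar cycloaddition of an azide to an alkyne.

Look at the reacting atoms and what they carry. On the azide, N6 is the nitrogen that bears the chlorophenyl ring, whose chlorine stands para to the azide group. N2, the middle nitrogen of the chain, carries the formal plus charge, and N4, at the free end, carries the formal minus charge. On the alkyne, C9 bears an acetyl group, its carbonyl carbon bonded directly to C9, and C3, at the other end of the triple bond, bears a hydrogen atom.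

On the right stands one molecule, a triazole, with a ring of five atoms: C9, N4, N2, N6 and C3. Two bonds are new on that side. N6-C3 forms between the nitrogen with the chlorophenyl ring and the alkyne carbon with the hydrogen, and N4-C9 forms between the end nitrogen and the alkyne carbon with the acetyl group. The drawn double bonds N6-N2 and N2-N4 and the drawn triple bond C3-C9 of the left side are ring bonds on the right. The product as drawn carries formal charges on none of its atoms.

The class is one in which two molecules become one; a single level serves throughout, B3LYP-D3(BJ)/def2-SVP in the gas phase, for geometries and harmonic frequencies too; the two reaction energies told here are taken between the separate, relaxed molecules of the two sides, as the product side's energy less the reactant side's. This step's reaction energy is -77.3 kcal/mol in electronic energy and -72.5 kcal/mol with zero-point energy: a correction of +4.8 kcal/mol. The correction is a change in zero-point energy, the energy that every vibration keeps even at absolute zero: one molecule made from two has more vibrations than the two had together. Whatever the class, over 22,029 computed steps in which two molecules become one, the largest with 28 non-hydrogen atoms, +4.5 kcal/mol is the median correction, and from +3.4 kcal/mol to +5.6 kcal/mol lie four in five; for a step whose class is not counted, that gives: electronic reaction energy plus 4.5 kcal/mol, margin 1.1 kcal/mol. That margin comes from the classes counted, most of them cycloadditions, and holds less often outside them. In this class by itself 427 steps are counted: a median correction of +4.9 kcal/mol, with four in five from +4.3 kcal/mol to +5.3 kcal/mol; this step's own correction lies inside that range. Knowing the class sharpens the estimate: add 4.9 kcal/mol to the electronic reaction energy of a further step to reach the one with zero-point energy, margin 0.6 kcal/mol, as far as that range reaches from the median; the margins told here describe the correction's spread, not the reaction energy's accuracy. Here the rule by the count of molecules yields -72.8 kcal/mol and the calculation -72.5 kcal/mol: a gap of 0.3 kcal/mol, inside that rule's margin of 1.1 kcal/mol. Worked with the class's median, -77.3 kcal/mol plus 4.9 kcal/mol comes to -72.4 kcal/mol, 0.1 kcal/mol from the computed -72.5 kcal/mol, inside the class's margin of 0.6 kcal/mol; of the two the class's rule lands nearer.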